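Start with the drawing, and you will see most of the setup. The 4-fluorophenyl member is `Fc1ccc([C:5]([CH:1]=[CH2:6])=[CH2:2])cc1.FC(F)[CH:7]=[O:9]>>Fc1ccc([C:5]2=[CH:1][CH2:6][C@H:7](C(F)F)[O:9][CH2:2]2)cc1`, and the bromo member is `Br[C:5]([CH:1]=[CH2:6])=[CH2:2].FC(F)[CH:7]=[O:9]>>FC(F)[C@@H:7]1[CH2:6][CH:1]=[C:5](Br)[CH2:2][O:9]1`. Which groups sit where? The aldehyde carries a difluoromethyl group on C7, an atom that gains a bond. The one group you change sits on C5. What does C5 do in the reaction? It gains no new bond itself, but it stands next to C2, the atom that takes up O9. C6-C7 forms and C2-O9 forms, and a ring of six atoms closes. In that ring C1-C5 rises to a double bond, while C5-C2, C1-C6 and C7-O9 each drop to a single bond.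

What would you guess from this alone? The forecaster reasoned that the aryl ring would raise the diene's occupied frontier orbital and make the diene more polarizable. It expected some dispersion contact with the incoming aldehyde as well. The bromine was expected to withdraw charge at the diene core and to leave the diene less nucleophilic. The forecaster thought that the small size of bromine would partly offset this. The forecaster concluded that the aryl diene would have the lower barrier. It expected the gap to stay small at a central carbon, where a group's influence should be muted.

The level is ωB97M-V/def2-TZVP//B3LYP-D3(BJ)/def2-SVP in the gas phase, the energies are given in electronic energy and a barrier is counted from the separated molecules, unless something else is named. On the order of the two barriers: the blind forecast that the 4-fluorophenyl member would have the lower barrier holds: the barrier in electronic energy above the separated molecules at ωB97M-V/def2-TZVP//B3LYP-D3(BJ)/def2-SVP in the gas phase for the bromo member, 20.8 kcal/mol, is higher than that for the 4-fluorophenyl member, 18.4 kcal/mol. The blind forecast of 1.5 kcal/mol for the gap by which the 4-fluorophenyl member would lie below the other, both barriers taken in electronic energy above the separated molecules at ωB97M-V/def2-TZVP//B3LYP-D3(BJ)/def2-SVP in the gas phase, came out 0.9 kcal/mol too small, which counts as a hit.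

What, then, does the change on C5 do to the barrier? The barrier in electronic energy above the separated molecules at ωB97M-V/def2-TZVP//B3LYP-D3(BJ)/def2-SVP in the gas phase of the 4-fluorophenyl member lies 2.4 kcal/mol below that of the bromo member.

Now open each transition state and take the bonds one at a time. The bond to ask about is C2-O9, right beside the changed group, and then C6-C7. Bond orders are Wiberg bond orders in the IAO basis, at B3LYP-D3(BJ)/def2-SVP. The two members are about the same in the C6-C7 distance, the C2-O9 distance, the share of its change in bond order that C6-C7 has made and the share of its change in bond order that C2-O9 has made, all at the transition state. Where on the path do these saddle points sit? The transition state is early in both members.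

And where does the step end? The reaction energy in electronic energy between the separate, relaxed molecules of the two sides at ωB97M-V/def2-TZVP//B3LYP-D3(BJ)/def2-SVP in the gas phase for the bromo member, -34.6 kcal/mol, and that for the 4-fluorophenyl member, -34.9 kcal/mol, are about the same.

How far does the effect hang on the level? The barrier in electronic energy above the separated molecules at B3LYP-D3(BJ)/def2-SVP in the gas phase for the bromo member, 14.8 kcal/mol, is higher than that for the 4-fluorophenyl member, 12.1 kcal/mol.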